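`C=C[N:9]=[N+:3]=[N-:8].Clc1ccc([C:6]#[CH:5])cc1`

Look at the bonds you have to make, N9-C6 and N8-C5, in `C=C[N:9]=[N+:3]=[N-:8].Clc1ccc([C:6]#[CH:5])cc1>>C=C[n:9]1[n:3][n:8][cH:5][c:6]1-c1ccc(Cl)cc1`. As drawn, from left to right, this step is a 1,3-dipolar cycloaddition of an azide to an alkyne.

Which molecules do you start from? On the left stands `C=C[N:9]=[N+:3]=[N-:8]`, a vinyl azide: the vinyl group sits on N9, a double bond joins N9 to N3, and the formal charges are plus on N3 and minus on N8, the terminal nitrogen. Beside it stands `[CH:5]#[C:6]c1ccc(Cl)cc1`, a terminal alkyne: C6 and C5 share the triple bond, C6 carries a phenyl ring with chlorine para to the alkyne, and C5 carries the hydrogen. What stands on the right? One molecule, `C=C[n:9]1[n:3][n:8][cH:5][c:6]1-c1ccc(Cl)cc1`, a triazole with five ring atoms: N9, N3, N8, C5 and C6. Where do the new bonds fall? N9-C6 puts the vinyl-bearing nitrogen next to the aryl-bearing carbon, and N8-C5 closes the ring at the carbon with the hydrogen. And what is gone? As drawn, no bond breaks outright: C6-C5 and N3-N8 each link the same two atoms on the right, now as ring bonds. The azide's formal charges are absent from the product as drawn.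

Energies, geometries and harmonic frequencies alike come from B3LYP-D3(BJ)/def2-SVP, gas phase; the two reaction energies told here are taken between the separate, relaxed molecules of the two sides, as the product side's energy less the reactant side's; in this class two molecules become one; each species counts as an ideal gas at 1 atm, 298.15 K. In electronic energy the reaction energy is -70.0 kcal/mol, in free energy -52.3 kcal/mol: this step's correction comes to +17.7 kcal/mol. By itself the entropy term is +14.1 kcal/mol: of two molecules' translation and rotation only one molecule's is left in the product; the rest of the correction, +3.6 kcal/mol, is zero-point energy and thermal enthalpy. Whatever the class, over 22,021 computed steps in which two molecules become one, the largest with 28 non-hydrogen atoms, the correction has a median of +18.1 kcal/mol, and four in five lie between +16.1 kcal/mol and +19.7 kcal/mol; a step of an unknown class can go by this: add 18.1 kcal/mol to its electronic reaction energy, give or take 2.0 kcal/mol. That margin comes from the classes counted, most of them cycloadditions, and does not hold for every class: many steps that join two molecules add only about 15 kcal/mol. +18.3 kcal/mol is the median correction of 427 counted steps of this one class; four in five of them lie from +16.9 kcal/mol to +19.8 kcal/mol; this step lies inside that range. To estimate the reaction energy in free energy of a further step of this class, add 18.3 kcal/mol to its electronic reaction energy and allow 1.5 kcal/mol, as far as that range reaches from the median; both margins are on the correction between the two kinds of energy, neither on the level's own error. On this step the coarser rule gives -51.9 kcal/mol against -52.3 kcal/mol computed: 0.4 kcal/mol apart, inside the coarser rule's margin of 2.0 kcal/mol. With the class known, -70.0 kcal/mol plus 18.3 kcal/mol comes to -51.7 kcal/mol, which leaves 0.6 kcal/mol to the computed -52.3 kcal/mol, inside the class's margin of 1.5 kcal/mol; of the two the rule by the count of molecules lands nearer.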